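`O=[S@@:7]1[CH2:6][CH:4]=[CH:2][CH2:9][O:5]1>>O=[S:7]=[O:5].[CH2:6]=[CH:4][CH:2]=[CH2:9]`

`N#Cc1cccc([C:4]2=[CH:2][CH2:9][O:5][S@:7](=O)[CH2:6]2)c1>>N#Cc1cccc([C:4]([CH:2]=[CH2:9])=[CH2:6])c1.O=[S:7]=[O:5]`

One class holds both reactions shown: taken from left to right as drawn, either one is a retro-hetero-Diels-Alder loss of sulfur dioxide from a sultine to a diene.

The single change between the two structures is the group on C4: a hydrogen atom in the hydrogen member, a 3-cyanophenyl group in the 3-cyanophenyl member. The left-hand side of each reaction holds one molecule, a six-membered ring of S7, C6, C4, C2, C9 and O5, with a double bond between C4 and C2 and an exocyclic oxygen on S7. The right-hand side holds two molecules: sulfur dioxide, made up of S7, O5 and that exocyclic oxygen, and a diene with the carbon chain C6, C4, C2, C9. In both members two bonds break, C6-S7 and C9-O5, and the ring is gone. C6-C4, C2-C9 and O5-S7 each rises to a double bond, and C4-C2 drops to a single bond. The changed group stands on C4 on both sides, and C4 is itself an atom whose bonds change. On the left-hand side the group sits on a ring carbon next to C6, the carbon that holds the bond to S7. On the right-hand side it sits on an inner carbon of the diene, doubly bonded to C6 and singly bonded to C2. The cyano group of the 3-cyanophenyl member stands on the aryl ring, meta to the carbon attached to C4.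

For both members the reaction energy is taken between the separate, relaxed molecules of the two sides, right-hand side less left-hand side; lower means further towards the negative; at 1.0 kcal/mol or less apart, two reaction energies are too close to call; the level B3LYP-D3(BJ)/def2-SVP and the gas phase are common to the four reaction energies; neither kind of energy has structures of its own: structures and harmonic frequencies are those of B3LYP-D3(BJ)/def2-SVP; each free energy is that of ideal gases at 1 atm and 298.15 K; where one molecule becomes two, vibration is traded for the free motion of a further molecule, and the entropy so gained puts the reaction energy in free energy below the electronic one.

The hydrogen member has a reaction energy of 14.4 kcal/mol in electronic energy, the 3-cyanophenyl member one of 16.0 kcal/mol, so that the hydrogen member lies 1.6 kcal/mol lower.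

In free energy the reaction energy of the hydrogen member is -1.6 kcal/mol and that of the 3-cyanophenyl member 0.0 kcal/mol: the hydrogen member is lower in reaction energy by 1.6 kcal/mol.

The 3-cyanophenyl member's reaction energy less the hydrogen member's equals the energy of an exchange on paper, in which the 3-cyanophenyl member's reaction runs forwards and the hydrogen member's backwards.

The step from electronic energy to free energy changes the reaction energy of the hydrogen member by -16.0 kcal/mol and that of the 3-cyanophenyl member by -16.0 kcal/mol; the difference is +1.6 kcal/mol both times: unchanged to the tenth.

For 240 pairs from 221 reactions of the class, one reaction energy shifts by 16.3 kcal/mol and a pair's difference by 0.4 kcal/mol (median sizes); in eight pairs out of ten the difference changes by 0.7 kcal/mol at most; of 132 pairs with a lower member in electronic energy, that member is still the lower in free energy in 121, the other one in none, and the call is too close in 11; that count includes this pair.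

On a further pair from this class, estimate the difference in free energy by the one in electronic energy; eight times out of ten the two lie within 0.7 kcal/mol; in 121 of the 132 ranked pairs the lower member stays the same; for a single reaction energy the median shift is 16.3 kcal/mol, two times the difference's 0.4 kcal/mol or more; the counts compare one setting with the other and give no verdict on the harmonic treatment.

The rule holds exactly here: the difference is the same to the tenth at both settings; in electronic energy as in free energy, the lower reaction energy belongs to the hydrogen member.

How often such an estimate holds was counted on some computed cases of the class; for further cases it may hold less often.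

The def2-SVP basis is too small for the bonds of oxidised sulfur. B3LYP-D3(BJ)/def2-SVP puts the electronic reaction energies too high: on the same geometries ωB97M-V/def2-TZVP gives +8.8 kcal/mol for the hydrogen member and +9.7 kcal/mol for the 3-cyanophenyl member.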